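Given `[C@](/C=C/[C@@H](O)C)([C@H]1[C@@H](O1)C)(C[OH:2])O.C1CCN(C1)c1cc[n+:5]([C:3](C(C)C)=O)cc1.O=C(C)[O-:6]>>[C@H]1(C)[C@H]([C@@](/C=C/[C@H](C)O)(C[O:2][C:3](=O)C(C)C)O)O1.C(=O)(C)[OH:6].C1CCN(c2cc[n:5]cc2)C1`, the forecaster reasoned that the carbonyl carbon C3 of the cation should be strongly electrophilic. The step is an acyl transfer from an acyl pyridinium ion to an alcohol, with a carboxylate taking the proton. O2 is the hydroxyl oxygen of the hydroxymethyl group of the substrate, C3 the carbonyl carbon of the isobutyryl pyrrolidinopyridinium, N5 its ring nitrogen and O6 an oxygen of the acetate. O2-C3 and H2-O6 form; C3-N5 and O2-H2 break. The forecaster had the drawings, the bonds that change, the method and what was asked, and no number.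

The forecaster expected acetate to raise the nucleophilicity of the alcohol strongly as the proton moved. Against this, the forecaster reasoned that the pyrrolidino group should temper the electrophilicity of the carbonyl. The isopropyl group was thought to impede the attack on C3. In the gas phase the ion pair should be tightly bound by charge attraction, and it should give up some of that attraction as it reorganises. The forecaster judged the barrier from the balance of these factors.

The forecaster pictured a transition state with C3 close to tetrahedral. The forecaster reasoned that the pyridine should be an excellent leaving group. C3-N5 should therefore be stretched at the transition state, and fuller cleavage should come beyond the barrier. The forecaster expected the proton to be well advanced towards acetate, since an alcohol oxygen with growing positive character should be acidic and acetate should be a strong base in the gas phase. O2-H2 should therefore be clearly stretched.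

The neural network potential OrbMol v2 produced both energies and geometries. The potential was trained to match ωB97M-V/def2-TZVPD. The electronic energies were corrected by a small network trained on related steps at the potential's target DFT level. The measure is gas-phase electronic energy, from the path's first minimum; at the reactant end the molecules form a single complex. For the acyl transfer the computation yields an 11.1 kcal/mol barrier. The blind forecast of 12.0 kcal/mol for the barrier came out 0.9 kcal/mol too high. For the step overall, the computed energies yield a -15.3 kcal/mol reaction energy from one end of the path to the other, with the products together as one complex. The barrier starts from one conformer and arrangement of the partners, and a lower one may exist.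

Now the geometry of the new bonds. The computed structure shows O2-C3 of length 1.89 Å in the transition state and H2-O6 at 1.24 Å at the saddle point. Next to these stand O2-C3 at 1.36 Å at the path's end and H2-O6 at 0.98 Å at the path's product end. The bond orders are of Wiberg's kind, taken from GFN2-xTB. The two new bonds carry an O2-C3 bond order of 0.35 in the transition state and an H2-O6 bond order of 0.40.

The bond to the ring nitrogen comes next, with a C3-N5 bond order of 0.83. Its geometry shows C3-N5 at 1.46 Å at the reactant end and C3-N5 at 1.53 Å at the saddle. The guess of 1.65 Å for C3-N5 was 0.12 Å too long.

The bond to the moving proton remains, with an O2-H2 bond order of 0.42. Its geometry shows an O2-H2 distance of 0.99 Å in the path's first minimum and O2-H2 at 1.17 Å at the saddle. The forecast of 1.25 Å for O2-H2 was 0.08 Å too long. Zero-point energy is missing from the electronic energies, while a hydrogen moves in this step. Not drawn is a hydrogen bond at the start and at the saddle point, from a hydroxyl hydrogen of the substrate that stays on its atom to O6. A hydrogen bond that is not drawn joins a hydroxyl hydrogen that stays on its atom to N5 at the end. The drawing leaves out a hydrogen bond from the former H2 to a hydroxyl oxygen (three bonds from O2), present at the end. At the end of this path the pyridine has left the carbon; a shallow tetrahedral adduct on the way is not ruled out at the reference level.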